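Bonds to make and bonds to break are what I look for on any scheme, and they are read here from `COC(OC)[C:7]([C-:1](S(C)(=O)=O)[N+:2](C)=[CH2:6])=[O:5]>>COC(OC)[C:7]1=[C:1](S(C)(=O)=O)[N:2](C)[CH2:6][O:5]1`. As drawn, from left to right, this step is a ring closure of an acyl azomethine ylide to a 4-oxazoline. The new bond is C6-O5, between the methylene carbon and the ketone oxygen of the starting ylide. No bond is lost outright in the drawing. The other changes are in drawn bond order: C7-O5 drops to a single bond, N2-C6 drops to a single bond, and C1-C7 rises to a double bond. On the left stands an open-chain molecule with two opposite formal charges on neighbouring atoms. C7 is a ketone carbon, double-bonded to O5 and carrying a dimethoxymethyl group, and a single bond joins it to C1. C1 is drawn as a carbanion with a formal negative charge, and it carries a methylsulfonyl group and a bond to N2. N2 holds the formal positive charge, with a methyl group on it and a double bond to C6, a methylene end with two hydrogens. On the right stands a neutral molecule with no formal charges and a five-membered ring made of O5, C7, C1, N2 and C6. In that ring, C6 is a methylene carbon lying between N2 and O5, and N2 is a neutral amine nitrogen. The ring double bond lies between C1 and C7, with the sulfonyl group on C1 and the dimethoxymethyl group on C7, and O5 is an ether oxygen attached to C7 and C6. A reaction energy is the difference between the reactant and the product, each at its lowest located minimum; the geometries come from B3LYP-D3(BJ)/def2-SVP and stay the same at both levels; electronic energies in the gas phase are used throughout. At B3LYP/def2-SVP this step's reaction energy is -6.4 kcal/mol; at B3LYP-D3(BJ)/def2-SVP it is -5.0 kcal/mol; that is a shift of +1.4 kcal/mol. In this class, with 55 steps counted, the median shift is +1.0 kcal/mol, with eight of ten between +0.4 kcal/mol and +1.7 kcal/mol; among those counted, this step lies inside that span. On a further step of the class, the class's rule gives that step's reaction energy at B3LYP-D3(BJ)/def2-SVP as the one at B3LYP/def2-SVP plus 1.0 kcal/mol, usually to within 0.7 kcal/mol, that span's farthest reach from its median; that margin is on the change of level alone; in this class the margin exceeds half of the median shift (0.7 kcal/mol against 1.0 kcal/mol): eight of ten counted steps shift the same way, by anything from +0.4 kcal/mol to +1.7 kcal/mol, so the rule gives the direction rather than the size. For this step the rule yields -6.4 kcal/mol plus 1.0 kcal/mol, that is -5.4 kcal/mol; at B3LYP-D3(BJ)/def2-SVP the calculation gives -5.0 kcal/mol, a gap of 0.4 kcal/mol, inside the margin; taken over unchanged, the value at B3LYP/def2-SVP would lie 1.4 kcal/mol from the one at B3LYP-D3(BJ)/def2-SVP.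

How often such an estimate holds was counted on some computed cases of the class; for further cases it may hold less often.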